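In the nitrile oxide `Cl[C:7]#[N+:1][O-:5]` a chlorine stands on C7, C7 is triple-bonded to N1, and N1 carries O5, with a formal positive charge on N1 and a formal negative charge on O5. In the alkene `C[C:3](C)=[CH:6]Cl` C3 carries two methyl groups and is double-bonded to C6, and C6 carries one chlorine and one hydrogen. The chain C7, N1, O5 has C7 and O5 as its ends, and the alkene has C3 and C6 as its ends, which leaves two ways of joining the partners end to end. The drawn reaction takes one of them: `Cl[C:7]#[N+:1][O-:5].C[C:3](C)=[CH:6]Cl>>C[C:3]1(C)[C:7](Cl)=[N:1][O:5][C@H:6]1Cl`. Here C7 joins the carbon with the two methyl groups, and O5 joins the carbon with the chlorine. C7-C3 forms and O5-C6 forms, so two new bonds link the partners. C3-C6 drops to a single bond, and C7-N1 drops to a double bond. The three atoms of the chain and the two alkene carbons thereby close a five-membered ring, whose members in order are C3, C7, N1, O5 and C6, with oxygen and nitrogen adjacent. In the product C6 carries O5, a chlorine and a hydrogen beside C3, and it is the one stereocentre drawn. Neither formal charge remains in the product, no atom leaves and no hydrogen moves. At the saddle point the reacting atoms form a ring of five atoms.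

No structure was relaxed in a solvent: each number there rests on single points at the gas-phase geometries and is set against the gas phase; energies are electronic, at B3LYP-D3(BJ)/def2-SVP, the barrier counted from the complex of the two partners; 0.5 kcal/mol or less counts as about the same. In the calculation, the addition across C3-C6 has a barrier of 13.5 kcal/mol in the gas phase. In the conductor-like model acetonitrile raises the barrier by 0.3 kcal/mol and toluene raises it by 0.2 kcal/mol: both count as about the same as in the gas phase. The chlorine on C7 stays on C7 through the drawn change. In SMD acetonitrile lowers the barrier by 0.1 kcal/mol and toluene raises it by 0.2 kcal/mol: both count as about the same as in the gas phase. In the product C3 has four carbon neighbours: the two methyl groups, C7 and C6. The conductor-like model and SMD lie within 0.5 kcal/mol of each other in the barrier, for each solvent. The charges are IAO charges. The labelled atoms are C7, N1 and O5 of the nitrile oxide and C3 and C6 of the alkene; at them C7-C3 and O5-C6 form, C3-C6 drops to a single bond and C7-N1 drops to a double bond. The labelled atoms bear 0.23 e less charge, whatever its sign, at the transition state than at the reactant end of the path. Of every 100 steps computed alike whose labelled atoms bear over 0.10 e less charge, signs aside, at the transition state, acetonitrile in the conductor-like model lowers the barrier in 31, leaves it about the same in 37 and raises it in 32: this step is one of the 37 with about the same barrier; in SMD acetonitrile leaves this step's barrier about the same.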